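What barrier and what transition state belong to the step `O=c1o[cH:4][cH:5][cH:8][c:6]1C(F)(F)F.CS[C:3]#[C:7]C>>CS[C:3]1=[C:7](C)[C@@H:4]2OC(=O)[C@@:6]1(C(F)(F)F)[CH:8]=[CH:5]2`?

The forecaster could see the structures, the bonds that change, the level, the medium and the question; it could see no number of the calculation. The step drawn here, read from left to right, is a Diels-Alder reaction of a 2-pyrone with an alkyne. Partner A is `O=c1o[cH:4][cH:5][cH:8][c:6]1C(F)(F)F`, which bears C4, C5, C6 and C8, and partner B is `C[C:7]#[C:3]SC`, which bears C3 and C7.

Partner A has a ring of six atoms, one of them oxygen. C4 stands next to the ring oxygen, C6 stands next to the carbonyl carbon and carries the trifluoromethyl group, and C5 and C8 lie between them. In partner B, C3 carries the methylthio group and C7 the methyl group, with a triple bond between the two carbons. Two bonds form, C6-C3 and C4-C7, so the two carbons of partner B span the ends of the stretch C4, C5, C8, C6. The trifluoromethyl group, the methylthio group and the methyl group keep their places on C6, C3 and C7 in the product. The ring oxygen and the carbonyl carbon remain there as a bridge from C4 to C6.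

The forecaster reasoned that the ester group and the trifluoromethyl group make the pyrone poor in electrons. It reasoned that sulfur makes the alkyne rich in electrons by donating into the triple bond. Sulfur donation should put the most nucleophilic character on C7. C4 should be the most electrophilic site of the ring. The forecaster concluded that the C4-C7 bond should be clearly the shorter one at the transition state. The forecaster expected C6-C3 to lag because it joins the carbon with the trifluoromethyl group to the carbon with the methylthio group, and it expected an electronic mismatch there as well. The forecaster argued that an alkyne is a less willing partner than an alkene and that the ring must give up stabilisation of its own. It thought that the electronic match should still bring the barrier down from that of a neutral pairing. The forecaster guessed one figure for the barrier and one for each of the two lengths. For the position on the path, it expected a central transition state.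

Now to the calculation. What follows is electronic energy at ωB97M-V/def2-TZVP on geometries from B3LYP-D3(BJ)/def2-SVP in the gas phase wherever nothing else is named, with each barrier counted from the complex of the two partners. The first quantity to settle is the height of the climb to the saddle point. The calculation gives a barrier in electronic energy above the complex of the two partners at ωB97M-V/def2-TZVP//B3LYP-D3(BJ)/def2-SVP in the gas phase that comes to 30.6 kcal/mol. The blind forecast of 24.0 kcal/mol for the barrier in electronic energy above the complex of the two partners at ωB97M-V/def2-TZVP//B3LYP-D3(BJ)/def2-SVP in the gas phase was 6.6 kcal/mol too low. The step as a whole has a -30.6 kcal/mol reaction energy in electronic energy between the minima at the two ends of the path at ωB97M-V/def2-TZVP//B3LYP-D3(BJ)/def2-SVP in the gas phase.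

With the energies settled, the geometry of the saddle point is the next question, and the two forming bonds are the place to look. The optimised structure has C6-C3 at 2.95 Å at the transition state. The forecast of 2.60 Å for C6-C3 was 0.35 Å too short. At the carbon next to the ring oxygen, the same structure has C4-C7 at 1.90 Å. The forecast of 2.15 Å for C4-C7 was 0.25 Å too long. The end of the path has C6-C3 at 1.55 Å at the product end of the path and C4-C7 at 1.53 Å.

The electrons come next. Partner A brings the HOMO of partner A at -7.3 eV at B3LYP-D3(BJ)/def2-SVP and the LUMO of partner A at -2.5 eV at B3LYP-D3(BJ)/def2-SVP. Partner B brings the HOMO of partner B at -5.8 eV at B3LYP-D3(BJ)/def2-SVP and the LUMO of partner B at 0.2 eV at B3LYP-D3(BJ)/def2-SVP. Between the frontier orbitals of the two partners, the gap from the HOMO of partner A to the LUMO of partner B at B3LYP-D3(BJ)/def2-SVP, 7.4 eV, is larger than the gap from the HOMO of partner B to the LUMO of partner A at B3LYP-D3(BJ)/def2-SVP, 3.3 eV. For the bonding at the saddle point, by bond order is meant the Wiberg bond order in the IAO basis, by charge the IAO charge, at B3LYP-D3(BJ)/def2-SVP. Partner B has given up 0.25 e of charge at the transition state, and partner A has taken up 0.25 e of charge at the transition state.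

Within partner A the saddle point shows C8-C5 with a bond order of 1.46 at the transition state, C6-C8 with a bond order of 1.41 and C5-C4 with a bond order of 1.26. Partner B has C3-C7 with a bond order of 2.23. The forming bonds appear as C6-C3 with a bond order of 0.13 and C4-C7 with a bond order of 0.52. C6-C3 stands at 13% of its change in bond order, and C4-C7 stands at 53% of its change in bond order. On average the two forming bonds stand at 33% of their change in bond order. The blind forecast that the transition state would be central does not hold: this is an early transition state.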